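In `C[CH:5]=[C:4]=O.C[C:1](=O)[O:2]O>>C[C:1](=O)[C:4](=O)[CH:5](C)[O:2]O`, C1-C4 and O2-C5 have to form and C1-O2 has to break. Sorted by what happens to the bonds, this step stands with steps that start from two molecules, from a public data set, recomputed alike, in which likewise a carbon-carbon bond forms, a carbon-oxygen bond forms, a carbon-oxygen bond breaks and a carbon-carbon double bond becomes a single bond. The sorting looks at the changing bonds and at which of them share an atom, at nothing beyond in the molecules; the members hold up to 10 non-hydrogen atoms. One reactant is methylketene: C4 carries the terminal oxygen by a double bond and is doubly bonded as well to C5, which bears a methyl group and a hydrogen. C4 has no hydrogen and no carbon substituent beyond C5. The other reactant is peroxyacetic acid: C1 is a carbonyl carbon bearing a methyl group and its carbonyl oxygen, and its third bond runs to O2, which in turn carries the hydroxyl oxygen of the peracid. Neither molecule carries a formal charge, and neither holds a ring as drawn. The acetyl group of the peracid goes to C4 and its hydroperoxy group to C5, so that the two parts of the peracid add across C5-C4, which drops to a single bond. At the saddle point the reacting atoms C1, O2, C5 and C4 form a ring of four atoms; three of them are carbon and O2 is the one oxygen. The product is an open-chain diketone: the new C1-C4 bond directly joins two carbonyl carbons, and the new O2-C5 bond gives C5 a hydroperoxy group beside its methyl group and hydrogen. Gas phase, electronic energies, barriers from the separated molecules; the geometries come from B3LYP-D3(BJ)/def2-SVP. From B3LYP-D3(BJ)/def2-SVP to ωB97M-V/def2-TZVP this step's barrier goes from 62.7 kcal/mol to 70.8 kcal/mol: by +8.1 kcal/mol. In its class, 179 steps computed alike, the same change comes to +5.3 kcal/mol in the median and to between +2.7 kcal/mol and +9.2 kcal/mol in eight of ten: this step lies inside that span. Take the barrier at B3LYP-D3(BJ)/def2-SVP of a next step computed alike and add the median of its class; the barrier at ωB97M-V/def2-TZVP should lie within 3.9 kcal/mol of that: in the class itself that held for eight of ten or more of the steps. Left as it stands, this step's 62.7 kcal/mol at B3LYP-D3(BJ)/def2-SVP lies 8.1 kcal/mol from its barrier at ωB97M-V/def2-TZVP; the class's median added gives a sum of 68.0 kcal/mol, 2.8 kcal/mol away: within the allowance. The 179 steps counted include this step.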